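`CC(C)(C)/[CH:5]=[CH:8]\[CH2:1][N:4]=[N+:2]=[N-:7]>>CC(C)(C)[C@H:5]([CH:8]=[CH2:1])[N:7]=[N+:2]=[N-:4]`

`c1ccc(/[CH:5]=[CH:8]\[CH2:1][N:4]=[N+:2]=[N-:7])cc1>>c1ccc([C@H:5]([N:7]=[N+:2]=[N-:4])[CH:8]=[CH2:1])cc1`

The pair shown is made of two reactions of a single class: from left to right as drawn, a [3,3]-sigmatropic shift of an allylic azide (Winstein rearrangement) each time.

The two structures differ at a single position, the group on C5: a tert-butyl group in the tert-butyl member, a phenyl group in the phenyl member. On the left-hand side of each reaction stands an allylic azide with a chain of three carbons. C1 is a methylene carbon that carries the azide through N4, C8 is joined to C1, and C5 is joined to C8 by a double bond. The azide runs N4, N2, N7, with N7 as its terminal atom. On the right-hand side stands an isomeric allylic azide. In both reactions a new bond N7-C5 forms and N4-C1 breaks. C1-C8 rises to a double bond, and C8-C5 drops to a single bond. On the right-hand side N7 carries the chain, N4 is the terminal atom of the azide, and C1 is the methylene end of a vinyl group on C5. The changed group stands directly on C5, an atom whose bonds change, on both sides: on the left-hand side at one end of the double bond, on the right-hand side on the carbon that bears N7.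

The four reaction energies are electronic energies, computed at B3LYP-D3(BJ)/def2-SVP; in the solvent model no structure is relaxed again: reactants and products stand as optimised in the gas phase; one definition serves both members: right-hand side less left-hand side, taken between the reactant and the product, each at its lowest located minimum; lower means further towards the negative; at 1.0 kcal/mol or less apart, two reaction energies are too close to call.

The reaction energies in the gas phase are -3.2 kcal/mol (the tert-butyl member) and 1.9 kcal/mol (the phenyl member); the difference comes to 5.1 kcal/mol, and the lower value belongs to the tert-butyl member.

Taken in a conductor-like polarizable continuum model of toluene, the reaction energy is -3.0 kcal/mol in the tert-butyl member's case and 2.0 kcal/mol in the phenyl member's; the two differ by 5.0 kcal/mol, with the tert-butyl member the lower.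

The difference, the phenyl member's reaction energy less the tert-butyl member's, is itself a reaction energy: that of a formal exchange, the phenyl member's reaction run forwards and the tert-butyl member's run backwards.

The tert-butyl member's reaction energy shifts by +0.2 kcal/mol between the gas phase and the conductor-like model of toluene; the phenyl member's shifts by +0.1 kcal/mol; the difference reads +5.1 kcal/mol in the gas phase and +5.0 kcal/mol in the conductor-like model of toluene and so changes by 0.1 kcal/mol.

For 71 pairs from 50 reactions of the class, signs aside, the median is 0.4 kcal/mol for a reaction energy's shift and 0.4 kcal/mol for a difference's change, and 0.8 kcal/mol bounds the change in eight pairs out of ten; a lower member can be named in the gas phase in 51 pairs: in the conductor-like model of toluene the same member is lower in 49, the other in none, and the call is too close in 2; that count includes this pair.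

Given a further pair from this class, the difference in the gas phase serves as the estimate in the conductor-like model of toluene, to within 0.8 kcal/mol eight times out of ten; in 49 of the 51 ranked pairs the lower member stays the same; in this class one reaction energy alone shifts no more than a difference changes: 0.4 kcal/mol against 0.4 kcal/mol in the median; the accuracy of the continuum model is not what these counts test.

Carried over unchanged, this pair's difference would be off by 0.1 kcal/mol, within the 0.8 kcal/mol allowed; the ranking is the same both times: the tert-butyl member lies lower in the gas phase and in the conductor-like model of toluene.

How often such an estimate holds was counted on some computed cases of the class; for further cases it may hold less often.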